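`COC(=O)[N:2]=[N+:8]=[N-:9].COC(OC)/[CH:7]=[CH:5]/C`

Reading the drawing first: one azide, with the ester group on N2, adds across an alkene with a methyl group on C5 and the varied group on C7. Drawn with labels, the dimethoxymethyl member is `COC(=O)[N:2]=[N+:8]=[N-:9].COC(OC)/[CH:7]=[CH:5]/C>>COC(=O)[N:2]1[N:8]=[N:9][C@@H:7](C(OC)OC)[C@@H:5]1C`. The cyclobutyl member keeps the same azide, `COC(=O)[N:2]=[N+:8]=[N-:9]`, and swaps the alkene for `C/[CH:5]=[CH:7]/C1CCC1`. N2-C5 forms and N9-C7 forms, so two bonds form and a ring of five atoms closes through N2, N8, N9, C7 and C5. N2-N8 drops to a single bond, and C5-C7 drops to a single bond. The change sits directly on a reacting atom, C7. In the dimethoxymethyl member, the carbon bonded to C7 carries two methoxy oxygens. In the cyclobutyl member, that carbon belongs to a four-membered ring of carbons.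

The forecaster reasoned that the ester group would make the azide electron-poor and that the barrier should answer mainly to how rich the alkene pi bond was. It expected the two oxygens of the dimethoxymethyl group to pull electron density away from the alkene. The cyclobutyl ring should donate weakly, and the forecaster assumed that the two groups took up about the same room near C7. The forecaster concluded that the cyclobutyl alkene would have the lower barrier, and it guessed a size for the gap.

Unless something else is named, barriers are counted from the separated molecules and given in electronic energy, in the gas phase, at ωB97M-V/def2-TZVP//B3LYP-D3(BJ)/def2-SVP. On the ordering of the two members, the blind forecast that the cyclobutyl member would have the lower barrier holds: the barrier in electronic energy above the separated molecules at ωB97M-V/def2-TZVP//B3LYP-D3(BJ)/def2-SVP in the gas phase for the dimethoxymethyl member, 21.8 kcal/mol, is higher than that for the cyclobutyl member, 20.2 kcal/mol. The blind forecast of 1.5 kcal/mol for the gap by which the cyclobutyl member would lie below the other, both barriers taken in electronic energy above the separated molecules at ωB97M-V/def2-TZVP//B3LYP-D3(BJ)/def2-SVP in the gas phase, came out 0.1 kcal/mol too small, which counts as a hit. Going from the dimethoxymethyl member to the cyclobutyl member, the barrier in electronic energy above the separated molecules at ωB97M-V/def2-TZVP//B3LYP-D3(BJ)/def2-SVP in the gas phase of the cyclobutyl member lies 1.6 kcal/mol below that of the dimethoxymethyl member.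

Now each transition state. The changed group sits on C7. The bond to ask about then is N9-C7, which forms at that carbon. N9-C7 at the transition state of the dimethoxymethyl member, 2.21 Å, is longer than that bond at the transition state of the cyclobutyl member, 2.17 Å.

Then comes the other new bond, N2-C5, which forms at the carbon bearing the methyl group. The dimethoxymethyl member's transition state has 2.18 Å for N2-C5 and 2.21 Å for N9-C7 at the transition state of the dimethoxymethyl member. The cyclobutyl member's has 2.21 Å for N2-C5 and 2.17 Å for N9-C7 at the transition state of the cyclobutyl member. Inside the cyclobutyl member, N2-C5 at the transition state of the cyclobutyl member, 2.21 Å, is longer than N9-C7, 2.17 Å.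

Next, how far each new bond has come. Bond orders are Wiberg bond orders in the IAO basis, at B3LYP-D3(BJ)/def2-SVP. The two members are about the same in the N2-C5 distance, the share of its change in bond order that N2-C5 has made and the share of its change in bond order that N9-C7 has made, all at the transition state. On position along the path, the transition state is early in both members.

The products to keep in mind are `COC(=O)N1N=N[C@@H](C(OC)OC)[C@@H]1C` and `COC(=O)N1N=N[C@@H](C2CCC2)[C@@H]1C`. As for where the step ends, the reaction energy in electronic energy between the separate, relaxed molecules of the two sides at ωB97M-V/def2-TZVP//B3LYP-D3(BJ)/def2-SVP in the gas phase for the dimethoxymethyl member, -34.2 kcal/mol, and that for the cyclobutyl member, -33.9 kcal/mol, are about the same.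

To set beside the first pair of barriers, the barrier in electronic energy above the separated molecules at B3LYP-D3(BJ)/def2-SVP in the gas phase for the dimethoxymethyl member, 14.6 kcal/mol, is higher than that for the cyclobutyl member, 12.7 kcal/mol.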